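What could the forecaster see, and what not? It had no number of the calculation. It had the structures and the bonds that change. The step as drawn is `Clc1ccc([N:2]=[N+:7]=[N-:8])cc1.C[C:5]#[C:4]c1ccccn1>>C[c:5]1[n:8][n:7][n:2](-c2ccc(Cl)cc2)[c:4]1-c1ccccn1`. As drawn, from left to right, this step is a 1,3-dipolar cycloaddition of an azide to an alkyne. Partner A is `[N-:8]=[N+:7]=[N:2]c1ccc(Cl)cc1`, which bears N2, N7 and N8, and partner B is `C[C:5]#[C:4]c1ccccn1`, which bears C4 and C5. In the drawing N2 carries the aryl ring with its chlorine, C4 carries the pyridine ring and C5 carries the methyl group. The bonds N2-C4 and N8-C5 form. The product holds a five-membered ring of three nitrogens and two carbons.

What should the barrier be? The forecaster reasoned that no bond would break outright. It reasoned that the cost would lie in bending the azide and in bending the alkyne substituents out of line. It expected extra cost from an internal alkyne with substituents on both carbons. From those costs the forecaster inferred a figure for the barrier above the complex.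

Which forming bond should be the shorter? The forecaster mistook N8 for the more nucleophilic end of the azide, which is in fact the substituted nitrogen, N2. On that premise it expected N8 to attack C5 at the methyl-bearing end. It thought the pyridine ring could hold negative character developing at C4. N8-C5 should then be the shorter forming bond and N2-C4 the longer one.

Where should the saddle point lie on the path? The forecaster pictured both distances as removed from final ring values yet inside contact distance. It pictured the azide and the alkyne as partly bent. It concluded that the transition state would be central.

Now the calculation, and a sceptic starts with the shape of the path. How many stages does it have? The path has a single stage.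

What has to be known next is the geometry of the saddle point. The optimised structure has N8-C5 at 2.07 Å at the transition state, and the forecast of 2.15 Å for N8-C5 was 0.08 Å too long, which counts as a hit. The other forming bond appears as N2-C4 at 2.28 Å; the forecast of 2.35 Å for N2-C4 was 0.07 Å too long, which counts as a hit. How do those distances compare with the finished ring? The calculation ends with N8-C5 at 1.36 Å at the product end of the path and N2-C4 at 1.37 Å.

A distance alone leaves open how much bonding exists. That takes a second measure, and it needs a definition: charges are IAO charges and bond orders are Wiberg bond orders in the IAO basis, at B3LYP-D3(BJ)/def2-SVP. The bond order of N2-C4 at the transition state, 0.23, is smaller than that of N8-C5, 0.34. Inside the two partners stand a bond order of 2.09 for N7-N8 at the transition state and a bond order of 2.41 for C4-C5. What fraction of the journey do the new bonds show? N8-C5 has covered 26% of the way to its product bond order, and N2-C4 has covered 19% of the way to its product bond order. The two forming bonds have made 22% of their change in bond order on average. Where, then, does the saddle point lie? The blind forecast that the transition state would be central does not hold: the saddle point is early.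

That leaves the energies, and their terms must be fixed beforehand: unless something else is named, an energy here is an electronic energy at ωB97M-V/def2-TZVP on geometries from B3LYP-D3(BJ)/def2-SVP in the gas phase and a barrier is counted from the complex of the two partners. What separates the two ends of the path? Between them lies a reaction energy that comes to -63.2 kcal/mol in electronic energy between the minima at the two ends of the path at ωB97M-V/def2-TZVP//B3LYP-D3(BJ)/def2-SVP in the gas phase.

What does the bending of each partner cost? The electronic distortion energy of partner B at B3LYP-D3(BJ)/def2-SVP in the gas phase, 9.7 kcal/mol, is smaller than that of partner A, 20.5 kcal/mol. And what do the partners return once they interact? The 20.5 kcal/mol of electronic energy to distort partner A, the 9.7 kcal/mol of electronic energy to distort partner B and the electronic interaction energy of -17.1 kcal/mol between them add up to the barrier of 13.1 kcal/mol in electronic energy above the separated molecules at B3LYP-D3(BJ)/def2-SVP in the gas phase.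

Which orbital pair offers the narrower gap? The gap from the HOMO of partner A to the LUMO of partner B at B3LYP-D3(BJ)/def2-SVP, 5.2 eV, and the gap from the HOMO of partner B to the LUMO of partner A at B3LYP-D3(BJ)/def2-SVP, 5.2 eV, are about the same.

One height remains to be asked for. The calculation gives a 26.9 kcal/mol barrier in electronic energy above the complex of the two partners at ωB97M-V/def2-TZVP//B3LYP-D3(BJ)/def2-SVP in the gas phase. The blind forecast of 27.0 kcal/mol for the barrier in electronic energy above the complex of the two partners at ωB97M-V/def2-TZVP//B3LYP-D3(BJ)/def2-SVP in the gas phase was 0.1 kcal/mol too high, which counts as a hit.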